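`O=c1o[cH:6][c:2](C(F)(F)F)[cH:1][cH:4]1.c1coc([C:8]#[CH:5])n1`

C4-C8 and C6-C5 are the two bonds to be made in `O=c1o[cH:6][c:2](C(F)(F)F)[cH:1][cH:4]1.c1coc([C:8]#[CH:5])n1>>O=C1O[C@H:6]2[C:2](C(F)(F)F)=[CH:1][C@@H:4]1[C:8](c1ncco1)=[CH:5]2`. As drawn, from left to right, this step is a Diels-Alder reaction of a 2-pyrone with an alkyne.

What is each molecule? The pyrone `O=c1[cH:4][cH:1][c:2](C(F)(F)F)[cH:6]o1` is a six-membered ring of five carbons and one oxygen. The carbonyl carbon stands between the ring oxygen and C4, and C6 is joined to the ring oxygen. The remaining ring atoms run C6, C2, C1, C4, with double bonds drawn at C2-C6 and C4-C1 and a single bond drawn at C1-C2. The alkyne `[CH:5]#[C:8]c1ncco1` holds the triple bond C8-C5.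

What sits at the reacting atoms? C4 and C6 each carry one hydrogen. The trifluoromethyl group stands on C2, next to C6, and C1 carries a hydrogen. In the alkyne, C5 is the terminal carbon with its hydrogen. C8 carries an oxazole ring, attached through the ring carbon that lies between oxygen and nitrogen.

Which end meets which? C8, with the oxazole, bonds to C4, the carbon next to the carbonyl group. C5, with its hydrogen, bonds to C6, the carbon next to the ring oxygen.

What becomes of the other bonds? C2-C6 drops to a single bond, and C4-C1 drops to a single bond. C1-C2 rises to a double bond. C8-C5 goes from a triple to a double bond. As drawn, nothing breaks.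

What is new in the product? `O=C1O[C@@H:6]2[CH:5]=[C:8](c3ncco3)[C@H:4]1[CH:1]=[C:2]2C(F)(F)F` has a new six-membered carbon ring with two double bonds. The lactone unit of carbonyl carbon and ring oxygen now bridges C4 and C6.

Geometries from B3LYP-D3(BJ)/def2-SVP; on them electronic energies in the gas phase, barriers from the separated molecules. This step's barrier is 15.7 kcal/mol at B3LYP-D3(BJ)/def2-SVP and 20.8 kcal/mol at ωB97M-V/def2-TZVP: it moves by +5.1 kcal/mol. The class's own record, 77 steps computed alike: a median move of +4.7 kcal/mol, eight of ten from +4.0 kcal/mol to +8.1 kcal/mol: this step lies inside that span. Add the class's median to a barrier at B3LYP-D3(BJ)/def2-SVP: in eight of ten or more of these steps the sum lay within 3.4 kcal/mol of the barrier at ωB97M-V/def2-TZVP; on a next step of the class allow for as much. On this step itself 15.7 kcal/mol with the median added gives 20.4 kcal/mol, 0.4 kcal/mol from the 20.8 kcal/mol at ωB97M-V/def2-TZVP: within that allowance; with nothing added the two barriers lie 5.1 kcal/mol apart; this step is itself among the 77 steps counted.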